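A cyano group and a cyclohexane ring stand at the reacting atoms of this step as drawn: `N#C/[CH:3]=[CH:5]/[CH:2]=[CH2:7].C1CC[C:9](=[S:4])CC1>>N#C[C@H:3]1[CH:5]=[CH:2][CH2:7][S:4][C:9]12CCCCC2`. The step drawn here, read from left to right, is a hetero-Diels-Alder reaction of a diene with a thiocarbonyl compound.

The diene `[CH2:7]=[CH:2]/[CH:5]=[CH:3]/C#N` is a chain of four carbons, C3, C5, C2 and C7, with double bonds at C3-C5 and C2-C7. C3 bears the cyano group, and C7 is an unsubstituted methylene end. The thione `[S:4]=[C:9]1CCCCC1` is cyclohexanethione: its carbon C9 belongs to the six-membered carbocycle, lies between two ring methylene groups, and is double-bonded to S4, a terminal sulfur. Two bonds form: C3-C9 joins the cyano-bearing end of the diene to the thione carbon, and C7-S4 joins the methylene end to sulfur. C3-C5 and C2-C7 each drop to a single bond, C5-C2 rises to a double bond, and C9-S4 drops to a single bond. New in `N#C[C@H:3]1[CH:5]=[CH:2][CH2:7][S:4][C:9]12CCCCC2` is a six-membered ring holding one sulfur, spiro-fused to the carbocycle at C9. C3 now bears the cyano group, one hydrogen and C9 as a stereocentre; C7 bears two hydrogens and S4; C9 bears C3, S4 and the two ring methylene groups.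

The class here is one where two molecules meet at the saddle point; the barriers stand above the separated molecules, and B3LYP-D3(BJ)/def2-SVP, gas phase, supplied energies, geometries and harmonic frequencies. Vibrations keep half a quantum each even at absolute zero: the zero-point energy; its change on the way to the saddle point goes into the barrier. For this step the calculation gives 5.4 kcal/mol in electronic energy and 6.8 kcal/mol with zero-point energy: its correction is +1.4 kcal/mol. In the 148 steps counted for this class the median correction is +1.4 kcal/mol, four in five from +0.9 kcal/mol to +1.8 kcal/mol; this step's correction lies inside that range. Expect a further step's barrier with zero-point energy to be its electronic barrier plus 1.4 kcal/mol, with a margin of 0.5 kcal/mol, as in at least four of five counted steps of the class. Here: 5.4 kcal/mol plus 1.4 kcal/mol makes 6.8 kcal/mol, against 6.8 kcal/mol computed: 0.0 kcal/mol apart, inside the margin.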